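Here is the drawing, and I read it by what sits on the reacting atoms: `C1NCCC(C1)[N:9](CC)Cc1c(C#N)ccc(c1)Cl.[Br:5][CH2:6]C=C>>C=C[CH2:6][N@@+:9](CC)(Cc1cc(Cl)ccc1C#N)C1CCNCC1.[Br-:5]`. N9 carries three carbon groups: an ethyl group, a benzyl group whose ring bears a chlorine and a cyano group, and a six-membered ring that holds a further nitrogen bearing hydrogen. C6 is a methylene carbon with Br5 on it and a vinyl group next to it. In the product N9 has four carbon groups and a formal positive charge, and bromide stands apart as the anion. So N9-C6 forms and C6-Br5 breaks.

The change drawn is an SN2 attack on an alkyl halide by a tertiary amine.

How high is the barrier for this step? Does that number stay put when the kind of energy changes? And what becomes of it when the count begins somewhere else?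

To put figures on these questions, barriers count from the separate molecules, in gas-phase electronic energy, where nothing else is named. Both energies and geometries were computed with a neural network potential, OrbMol v2. For this step the calculation finds a barrier that comes to 26.9 kcal/mol above the separate molecules, in electronic energy. The path began from one starting conformer.

Now for the kind of energy. The barrier counted from the separated molecules goes up by 16.2 kcal/mol when free energy (298 K, 1 atm, Grimme's treatment of low modes) takes the place of electronic energy. The treatment after Grimme places each vibration's entropy between that of a harmonic oscillator and that of a free rotor, closer to the rotor the softer the vibration, while zero-point energy and enthalpy stay harmonic. The step then carries a barrier that comes to 43.1 kcal/mol above the separate molecules, in free energy.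

The other question is where the count begins, and a pair of reacting molecules offers a second zero. Back in electronic energy, the same saddle point has a barrier that comes to 33.8 kcal/mol above the complex of the two partners, in electronic energy. Counting from the complex of the two partners instead of the separated molecules puts 6.9 kcal/mol on the electronic barrier. Counted this second way in free energy, the step shows a barrier that comes to 36.0 kcal/mol above the complex of the two partners, in free energy. The potential mimics ωB97M-V/def2-TZVPD.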